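`[H]/[N:1]=[CH:2]\C=C.[OH:4][CH2:9][CH3:7]`

Ring to begin with. At the saddle point six reacting atoms form a ring: N1, C2, C7, C9, O4 and H4. I read them off the two molecules. The imine `[H]/[N:1]=[CH:2]\C=C` brings N1 and C2, and C2 carries a vinyl group. The alcohol `[CH3:7][CH2:9][OH:4]` brings H4, O4, C9 and the methyl carbon C7.

Now I walk round the ring. C9-C7 breaks and C7-C2 forms, so the methyl group moves from C9 to C2. O4-H4 breaks and H4-N1 forms, so H4 moves from O4 to N1. C9-O4 rises to a double bond. C2-N1 drops to a single bond. That leaves `C=O` and the amine `C=CC(C)N`. I count two bonds that form and two that break.

The structures take me no further. How high is this saddle point above the two molecules? What energy separates the two sides of the step? How far does each answer shift from level to level? I leave these open and take one level at a time.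

The saddle point and the minima on both sides were optimised at B3LYP-D3(BJ)/def2-SVP. Every other level is a single point on those geometries. The level is B3LYP-D3(BJ)/def2-SVP in the gas phase and the energies are given in electronic energy, unless something else is named; a barrier is counted from the separated molecules.

I start with the geometry's own level. The calculation gives a barrier of 55.2 kcal/mol in electronic energy above the separated molecules at B3LYP-D3(BJ)/def2-SVP in the gas phase. Across the whole step I get a 0.9 kcal/mol reaction energy in electronic energy between the separate, relaxed molecules of the two sides at B3LYP-D3(BJ)/def2-SVP in the gas phase.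

Next I keep the basis set and change the level. What is the barrier now? This single point yields a barrier of 61.3 kcal/mol in electronic energy above the separated molecules at B3LYP/def2-SVP//B3LYP-D3(BJ)/def2-SVP in the gas phase. For the step as a whole it yields a 2.5 kcal/mol reaction energy in electronic energy between the separate, relaxed molecules of the two sides at B3LYP/def2-SVP//B3LYP-D3(BJ)/def2-SVP in the gas phase. How large is the shift? Going from B3LYP-D3(BJ)/def2-SVP to B3LYP/def2-SVP//B3LYP-D3(BJ)/def2-SVP, in electronic energy in the gas phase, raises the barrier, counted from the separated molecules, by 6.1 kcal/mol.

Now the basis set changes as well. I write down a barrier of 66.5 kcal/mol in electronic energy above the separated molecules at M06-2X/def2-TZVP//B3LYP-D3(BJ)/def2-SVP in the gas phase. Beside it goes a 2.2 kcal/mol reaction energy in electronic energy between the separate, relaxed molecules of the two sides at M06-2X/def2-TZVP//B3LYP-D3(BJ)/def2-SVP in the gas phase. Then the shift: going from B3LYP-D3(BJ)/def2-SVP to M06-2X/def2-TZVP//B3LYP-D3(BJ)/def2-SVP, in electronic energy in the gas phase, raises the barrier, counted from the separated molecules, by 11.3 kcal/mol.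

One level remains on my list, on those same geometries. Here I note a barrier of 66.6 kcal/mol in electronic energy above the separated molecules at ωB97M-V/def2-TZVP//B3LYP-D3(BJ)/def2-SVP in the gas phase. The two sides of the step stand at a 0.9 kcal/mol reaction energy in electronic energy between the separate, relaxed molecules of the two sides at ωB97M-V/def2-TZVP//B3LYP-D3(BJ)/def2-SVP in the gas phase. I finish with its shift: going from B3LYP-D3(BJ)/def2-SVP to ωB97M-V/def2-TZVP//B3LYP-D3(BJ)/def2-SVP, in electronic energy in the gas phase, raises the barrier, counted from the separated molecules, by 11.4 kcal/mol.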